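Two bonds have to be made in `C1CC[CH:3]=[N+:7]([O-:9])C1.FC(F)(F)[N:4]=[CH2:2]>>FC(F)(F)[N:4]1[O:9][N:7]2CCCC[C@@H:3]2[CH2:2]1`, C3-C2 and O9-N4, and no bond is broken outright. As drawn, from left to right, this step is a 1,3-dipolar cycloaddition of a nitrone to an imine. This way round is one of two ways in which these two partners could add; calculation alone does not settle which way such partners take in an experiment. The nitrone `[O-:9][N+:7]1=[CH:3]CCCC1` is a six-membered ring of five carbons and N7. N7 bears a formal positive charge and carries O9, which bears a formal negative charge. The double bond of N7 runs to C3, a ring carbon with one hydrogen. The imine `[CH2:2]=[N:4]C(F)(F)F` is an open chain: C2 is a methylene end, double-bonded to N4, and N4 bears the trifluoromethyl group. C3-N7 drops to a single bond, and C2-N4 drops to a single bond as well. The product `FC(F)(F)[N:4]1[CH2:2][C@H:3]2CCCC[N:7]2[O:9]1` has a new five-membered ring of N7, O9, N4, C2 and C3, and this ring shares C3-N7 with the six-membered ring of the nitrone. N7 and O9 carry no formal charge in it, and C3 is a stereocentre that keeps its hydrogen. The geometries come from B3LYP-D3(BJ)/def2-SVP; the barriers, electronic energies in the gas phase, count from the separated molecules. 4.7 kcal/mol at B3LYP-D3(BJ)/def2-SVP, 11.1 kcal/mol at ωB97M-V/def2-TZVP: this step's barrier moves by +6.4 kcal/mol between the two. Eight of ten of the 65 steps of its class computed alike show a move between +2.1 kcal/mol and +4.5 kcal/mol, with a median of +3.3 kcal/mol: this step lies over the upper end of that span. Take what B3LYP-D3(BJ)/def2-SVP gives for the barrier of a next step computed alike, add the class's median, and the result estimates the ωB97M-V/def2-TZVP barrier within an allowance of 1.2 kcal/mol: in eight of ten cases or more a counted step stayed within the allowance. This step's own barriers, 4.7 kcal/mol at B3LYP-D3(BJ)/def2-SVP and 11.1 kcal/mol at ωB97M-V/def2-TZVP, differ by 6.4 kcal/mol; the sum comes to 8.0 kcal/mol with the median, 3.1 kcal/mol away: outside the allowance. The 65 steps counted do not include this step.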